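`CO/[N:6]=[CH:4]\[CH2:8][CH:7](O)[OH:3]`

How high is the barrier for this step, and what do I allow for on the next step of its kind?

Start with what the drawing shows at the reacting atoms, a methoxy group on N6 and two hydroxy groups on C7: `CO/[N:6]=[CH:4]\[CH2:8][CH:7](O)[OH:3]>>O[CH:7]=[O:3].CO[NH:6][CH:4]=[CH2:8]`. This step is classed by the bonds that change in it: a hydrogen-nitrogen bond forms, a carbon-carbon bond breaks, a hydrogen-oxygen bond breaks, a carbon-carbon single bond becomes a double bond, a carbon-oxygen single bond becomes a double bond and a carbon-nitrogen double bond becomes a single bond; the other members are steps that start from one molecule, taken from a public data set and computed anew, that share this pattern. Membership goes by the changing bonds and by which of them share an atom, not by what else the molecule bears; the largest member has 10 non-hydrogen atoms.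

Now take the reactant atom by atom. It is an oxime ether, with N6 double-bonded to C4. C4 bears one hydrogen and is joined to the methylene carbon C8, and C8 links this end of the chain to C7. Besides its one hydrogen, C7 bears an unlabelled hydroxy group and the hydroxy group made up of O3 and H3. In the step, the O3-H3 bond breaks and the N6-H3 bond forms. The C7-C8 bond breaks as well, which cuts the chain in two. C7-O3 rises to a double bond, C8-C4 rises to a double bond, and C4-N6 drops to a single bond. At the saddle point the reacting atoms form a ring of six atoms. The products are formic acid, `[O:3]=[CH:7]O`, and `[CH2:8]=[CH:4][NH:6]OC`, a vinyl compound whose nitrogen N6 now bears the former H3.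

Geometries from B3LYP-D3(BJ)/def2-SVP; on them electronic energies in the gas phase, barriers from the minimum at the reactant end of the path. From B3LYP-D3(BJ)/def2-SVP to ωB97M-V/def2-TZVP this step's barrier goes from 38.3 kcal/mol to 44.8 kcal/mol: by +6.5 kcal/mol. Over 31 steps of the class, computed alike, that change has a median of +5.1 kcal/mol; its middle eight tenths run from +3.4 kcal/mol to +7.3 kcal/mol: this step lies inside that span. For a next step of this class computed alike, add the class's median to its barrier at B3LYP-D3(BJ)/def2-SVP and allow 2.2 kcal/mol either way for the barrier at ωB97M-V/def2-TZVP: the sum lay that near in eight of ten or more of the steps counted. Taken as it is, this step's barrier at B3LYP-D3(BJ)/def2-SVP misses the one at ωB97M-V/def2-TZVP by 6.5 kcal/mol; once the median is added the distance is 1.4 kcal/mol (the sum: 43.4 kcal/mol): within the allowance. This step is one of the 31 steps counted.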